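How far along its path does the saddle point of this step lie, how does that go with the reaction energy, and does the step go with its class?

In the step as drawn, `COC(=O)[C@:9]12C[C@](C)(CO)[C@H:7]([CH:3]=[N:6]1)[N:8]=[N:2]2>>COC(=O)[C:9]1=[N:6][CH:3]=[CH:7][C@@](C)(CO)C1.[N:8]#[N:2]`, C9 bears a methyl ester group, joined through the carbonyl carbon of the ester, and its other three bonds run to a methylene carbon, to N6 and to N2. C7 carries one hydrogen, and its other three bonds run to C3, to N8 and to a quaternary carbon. That quaternary carbon holds a methyl group and a hydroxymethyl group, and it is joined to the methylene carbon, so both of these groups sit next to C7. C3 carries one hydrogen and is double-bonded to N6. N2 and N8 carry no substituent and are double-bonded to each other. C9 and C7 are thus the two bridgeheads of the reactant, and three bridges of two atoms each link them: N6 with C3, N2 with N8, and the methylene carbon with the quaternary carbon.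

As drawn, from left to right, this step is a retro-Diels-Alder loss of dinitrogen from the bicyclic adduct of an azine and an alkene.

Two bonds break in this step, C9-N2 and N8-C7, and these are the two bonds that tie the N2-N8 bridge to the rest of the skeleton. N2 and N8 leave as `[N:8]#[N:2]`, and the bond between them is drawn double in the reactant and triple in the product. The remaining atoms stay joined as they were, and the bonds among them are redrawn. C9-N6 rises to a double bond. C3-N6 drops to a single bond. C7-C3 rises to a double bond. The organic product `COC(=O)[C:9]1=[N:6][CH:3]=[CH:7][C@@](C)(CO)C1` is a six-membered ring with one ring nitrogen. Going round that ring from C9, one meets N6, C3, C7, the quaternary carbon and the methylene carbon. The methyl ester group stays on C9, and the hydrogen stays on C7, which remains next to the quaternary carbon with its methyl and hydroxymethyl groups. C9 and C7 are stereocentres in the reactant; in the product neither is, and the quaternary carbon is the one stereocentre left. The progress asked about is that of the two breaking bonds, C9-N2 and N8-C7, between the two ends of the path.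

Energies are electronic, at B3LYP-D3(BJ)/def2-SVP in the gas phase, counted from the minimum at the reactant end of the path; how far a bond has come means the share made of its change in Wiberg bond order between the path's two ends. This step's barrier is 4.6 kcal/mol and its reaction energy -38.4 kcal/mol. The saddle point has C9-N2 at 1.85 Å (bond order 0.55) and N8-C7 at 1.74 Å (bond order 0.65). At the saddle point the two breaking bonds have come 35% of their way on the mean; its class, 376 steps computed alike, has a median of 39%, with eight of ten from 36% to 42%: this step lies at the lower edge of that span, within a point of its end. Up to a reaction energy of -35.3 kcal/mol, their median, these steps make up the more downhill half, with saddle points at a median of 38%; the other half at 39%: within a point of each other: in this class the two halves do not part; this step is of the more downhill half. Three classes computed alike, in the order of their median reaction energies, each with that median and with the median of how far the bonds have come at its saddle points: this step's class, 376 steps: -35.3 kcal/mol, 39%; a [2+2] cycloaddition of two ketenes to a cyclobutane-1,3-dione, 37 steps: -27.5 kcal/mol, 39%; a 1,3-shift of a silyl group from nitrogen to oxygen, 162 steps: +4.6 kcal/mol, 52%. In this step's class the bonds have come within 3 points of the class's median in eight of ten or more of the steps: so much to allow for on a next step of the class.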